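Read this reaction with me, from left to right: `c1cc(/C=C/C(/C=C/c2ccc(O)c(c2)C[CH:1]=[CH2:2])=O)cc(c1OC)OC.C1C([C:9]#[N+:6][O-:4])CCCC1>>c1(OC)cc(ccc1OC)/C=C/C(/C=C/c1ccc(c(c1)C[C@H:1]1[CH2:2][C:9](C2CCCCC2)=[N:6][O:4]1)O)=O`. The forecaster judged the dienone and both aromatic rings to be spectators. The reaction is a cycloaddition of a nitrile oxide to a terminal alkene. The forecaster was given the drawings, the changing bonds, the method and the questions, but no number.

Now look at the atoms that matter. C2 is the terminal carbon of the allyl group, C1 is its inner carbon, and C9 carries the cyclohexyl ring. In the product, C2-C9 and C1-O4 are new bonds.

Which of these two should be the shorter at the transition state? The forecaster reasoned that the alkyl substituent on C1 would hinder approach there. It thought that the same substituent would stabilise a small positive charge at C1. It concluded that C2-C9 should be shorter than C1-O4 at the saddle point.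

How long should they be? The forecaster argued that a strongly exothermic step should have an early transition state. It inferred that both forming bonds would be long there.

And how high should the barrier be? The forecaster took additions of nitrile oxides to simple alkenes as its reference, with the partners separated. The forecaster pictured the partners here in dispersion contact with the large aromatic enone. It reasoned that part of that contact should be lost at the transition state if the partners must reorganise to meet at the allyl group. It concluded that the barrier should be somewhat above the value for separated partners.

So much for the reasoning; now you can turn to the calculation. The origin of energies and structures is OrbMol v2, which is a neural network potential. The potential imitates ωB97M-V/def2-TZVPD. Geometries and energies both include a correction from a small network trained on like steps at the potential's target DFT level. The scale is gas-phase electronic energy, from the complex of both partners.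

What is the barrier, then? The computation shows a 17.2 kcal/mol barrier. The blind guess of 16.0 kcal/mol for the barrier ended up 1.2 kcal/mol too low. The barrier is counted from a single conformer and arrangement of the partners, and a lower one may exist.

What about the step as a whole? Set its two sides next to each other and you have a reaction energy that comes to -45.2 kcal/mol between the minima at either end.

Next, what does the transition state look like? GFN2-xTB supplied charges and Wiberg bond orders. Take the bonds present in the reactants: you find a bond order of 1.68 for C2-C1 at the transition state, a bond order of 2.11 for C9-N6 and a bond order of 1.35 for N6-O4. The new bonds show a bond order of 0.28 for C2-C9 and a bond order of 0.19 for C1-O4.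

What are the lengths? For reference, the product has C2-C9 measuring 1.51 Å at the path's product end and C1-O4 at 1.45 Å at the product end. Now the carbon-carbon bond in the saddle point: the computed structure has C2-C9 at 2.15 Å in the transition state. The forecast of 2.21 Å for C2-C9 turned out 0.06 Å too long.

And the carbon-oxygen bond? Here you read C1-O4 at 2.29 Å in the transition structure. The guess of 2.40 Å for C1-O4 came out 0.11 Å too long.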